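Start with what is drawn. The reactant `C[CH2:2][C@@H:1](O)[CH2:5][CH:9]=[O:8]` is a chain with an aldehyde at one end: C9 carries the carbonyl oxygen O8 and is joined to the methylene carbon C5. C5 is joined to C1, the carbon that bears the hydroxyl group. C1 in turn is joined to C2, a methylene carbon that carries a methyl group and the hydrogen H2. The products are two enols, `C/C=C\O` and `C=CO`.

To get from one to the other, three bonds change as drawn. O8-H2 forms. C2-H2 breaks. C1-C5 breaks, and the chain falls into two parts. Alongside this, C2-C1 rises to a double bond, C5-C9 rises to a double bond, and C9-O8 drops to a single bond. The atoms H2, C2, C1, C5, C9 and O8 make up a ring of six at the transition state.

What would one expect from the structures alone? The forecaster reasoned that taking a hydrogen from carbon is costly and that giving two enols makes the reaction run against the energy. It thought that the hydroxyl group on C1 could help as the link to C5 stretches, but it still expected a demanding climb for a step that gives up a carbon-carbon and a carbon-hydrogen bond in the same event. The forecaster held that the carbon-carbon link is the weaker one and would loosen first, with the hydrogen transfer expected to catch up near the top. It inferred that the transition state should lie late and look like the products. The whole change was expected to pass in a single stage.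

Two conventions are needed for the walk along the path. For the energies, unless something else is named, an energy here is an electronic energy at B3LYP-D3(BJ)/def2-SVP in the gas phase, and a barrier is counted from the minimum at the reactant end of the path. For the bonds, bond orders are Wiberg bond orders in the IAO basis and charges are IAO charges.

A good place to look at the three changing bonds on the way up is where the hydrogen still sits on its carbon: at 26% of the stretch of the path in which the bonds change the electronic energy at B3LYP-D3(BJ)/def2-SVP in the gas phase is 30.2 kcal/mol above the minimum at the reactant end of the path, with O8-H2 at 1.82 Å (bond order 0.05), C2-H2 at 1.10 Å (0.88), C1-C5 at 2.01 Å (0.72).

Next, where is the top, and how far along is each bond there? The calculation places it as follows: the transition state comes at 68% of the stretch of the path in which the bonds change. On its position, the blind forecast that the transition state would be late does not hold: judged by how far the bond changes have come, the transition state is central. For the carbon-carbon link against the new bond to oxygen, at the transition state, O8-H2 is less advanced than C1-C5. For the two bonds to hydrogen, C2-H2 and O8-H2 are about equally far along at the transition state.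

On the sequence along the whole path, the blind forecast that C1-C5 would change before O8-H2 along the path has the numbers leaning for it: they put C1-C5 ahead, though not by enough on every measure for a firm call.

How high is the top? The calculation gives a barrier of 49.6 kcal/mol in electronic energy above the minimum at the reactant end of the path at B3LYP-D3(BJ)/def2-SVP in the gas phase. With the second method on the same geometry it gives a barrier of 56.5 kcal/mol in electronic energy above the minimum at the reactant end of the path at ωB97M-V/def2-TZVP//B3LYP-D3(BJ)/def2-SVP in the gas phase. Against the estimate, the blind forecast of 47.0 kcal/mol for the barrier in electronic energy above the minimum at the reactant end of the path at B3LYP-D3(BJ)/def2-SVP in the gas phase came out 2.6 kcal/mol too low.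

What remains is the product end, where the thing to check is on which atom H2 now sits and how far apart C1 and C5 stand: at 99% of the stretch of the path in which the bonds change the electronic energy at B3LYP-D3(BJ)/def2-SVP in the gas phase is 34.9 kcal/mol above the minimum at the reactant end of the path, with O8-H2 at 0.99 Å (bond order 0.76), C2-H2 at 1.86 Å (0.08), C1-C5 at 2.68 Å (0.04).

As to the course of the path between its two ends, the blind forecast that the path would run in one stage holds: the path runs in one stage.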